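Two bonds decide what happens in `FC(F)(F)[C:7]([CH2:4][C@@H:5](c1ccccc1)[CH:1]=[CH2:8])=[CH2:9]>>FC(F)(F)[C:7](=[CH2:4])[CH2:9][CH2:8]/[CH:1]=[CH:5]\c1ccccc1`: C8-C9 has to form and C5-C4 has to break. Read the starting material along its chain. C7 carries the trifluoromethyl group and a double bond to the methylene end C9. C7 is joined through the methylene C4 to C5, the carbon that bears the phenyl ring and a hydrogen. C5 is joined to C1, which has a double bond to the methylene end C8. So the chain runs C9, C7, C4, C5, C1, C8, with a double bond at each end and a pair of saturated carbons between them. That is the layout of a Cope rearrangement. The two ends of the chain, C8 and C9, are the atoms that have to meet, and the link C5-C4 in the middle is lost.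

The double bonds have to change places as well. On one side, C1-C5 rises to a double bond and C8-C1 drops to a single bond. On the other, C4-C7 rises to a double bond and C7-C9 drops to a single bond. The product is an isomer of the starting material: no atom enters or leaves. C7 keeps the trifluoromethyl group and C4 is now a methylene end. C9 and C8 are two neighbouring methylene groups, and C5 keeps the phenyl ring on its new double bond to C1. As drawn, the phenyl ring and the chain stand cis across that double bond, and the stereocentre at C5 is gone.

At the saddle point of this step the reacting atoms form a ring of six atoms, in a boat shape. The question for anyone planning this rearrangement is how high that saddle point stands.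

Energies are electronic, at B3LYP-D3(BJ)/def2-SVP; the barrier is counted from the minimum at the reactant end of the path; each number in a solvent rests on single points at the gas-phase geometries and is set against the gas phase; 0.5 kcal/mol or less counts as about the same. For this rearrangement the calculation finds a barrier of 35.9 kcal/mol in the gas phase. With the conductor-like model, acetonitrile lowers the barrier by 0.1 kcal/mol; toluene leaves it unchanged to the tenth of a kcal/mol: both count as about the same as in the gas phase. With SMD, acetonitrile lowers the barrier by 0.4 kcal/mol; toluene lowers it by 0.4 kcal/mol: both count as about the same as in the gas phase. The conductor-like model and SMD lie within 0.5 kcal/mol of each other in the barrier, for each solvent. The charges are IAO charges. The labelled atoms are the six chain carbons C1, C4, C5, C7, C8 and C9 as drawn, and at them C8-C9 forms, C5-C4 breaks, C1-C5 rises to a double bond, C4-C7 rises to a double bond, C8-C1 drops to a single bond and C7-C9 drops to a single bond. Signs aside, the labelled atoms bear about as much charge at the transition state as at the reactant end of the path. In every 100 steps computed alike whose labelled atoms bear about as much charge, signs aside, at the transition state, acetonitrile in the conductor-like model lowers the barrier in 48, raises it in 17 and leaves it about the same in 35: this step belongs to the 35 with about the same barrier; in SMD acetonitrile leaves this step's barrier about the same. B3LYP-D3(BJ)/def2-SVP puts this step's gas-phase barrier too low: on the same geometries ωB97M-V/def2-TZVP gives 44.4 kcal/mol.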